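The groups on and next to the reacting atoms can be read straight off the drawing of the step: `NN1CN(N)[N@@H+:8]2[CH-:6][C@H:5]12>>NN1CN(N)[NH:8][CH:6]=[CH:5]1`. The bonds that change in this step: a carbon-nitrogen bond breaks and a carbon-carbon single bond becomes a double bond; the members of its class, steps that start from one molecule, drawn from a public data set and recomputed here, share this pattern. For the class it counts which bonds change and which of them share an atom, nothing else in the molecule; no member has more than 10 non-hydrogen atoms. The reactant consists of two fused rings and carries opposite formal charges on neighbouring atoms: N8 bears one hydrogen and a formal plus charge, and C6 bears one hydrogen and a formal minus charge. N8, C6 and C5 make up a three-membered ring. This ring shares its N8-C5 edge with a five-membered ring, which runs from C5 through a ring nitrogen, a methylene carbon and another ring nitrogen to N8. Each of these two ring nitrogens bears an amino group. One of them is bonded directly to C5, and the other is bonded directly to N8, giving N8 four neighbours: that nitrogen, C6, C5 and its hydrogen. C5 bears one hydrogen alongside its three ring bonds. In the step N8-C5 breaks, opening the shared edge, and C5-C6 rises to a double bond. The product is an uncharged six-membered ring in which C5 and C6 each bear one hydrogen and N8 is a neutral nitrogen bearing one hydrogen. On geometries from B3LYP-D3(BJ)/def2-SVP throughout: electronic energies in the gas phase, with barriers from the minimum at the reactant end of the path. 4.9 kcal/mol at B3LYP-D3(BJ)/def2-SVP, 7.3 kcal/mol at ωB97M-V/def2-TZVP: this step's barrier moves by +2.4 kcal/mol between the two. For that change the class's median is +2.2 kcal/mol over 87 steps computed alike; eight of ten lie between +0.6 kcal/mol and +4.3 kcal/mol; this step lies inside that span. Add the class's median to a barrier at B3LYP-D3(BJ)/def2-SVP: in eight of ten or more of these steps the sum lay within 2.1 kcal/mol of the barrier at ωB97M-V/def2-TZVP; on a next step of the class allow for as much. If nothing is added, this step's barrier at B3LYP-D3(BJ)/def2-SVP is 2.4 kcal/mol off the one at ωB97M-V/def2-TZVP; once the median is added the distance is 0.2 kcal/mol (the sum: 7.1 kcal/mol): within the allowance. This step is one of the 87 steps counted.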